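`COC(=O)c1ccccc1[C:4]1=[CH:6][C:2](=[O:7])[C:5](=[O:1])[O:10]1`

A: Start with C4 of the five-membered ring: it bears an aryl ring, and that aryl ring carries a methyl ester group on the carbon next to the point of attachment. C6 bears one hydrogen and is joined to C4 by the one carbon-carbon double bond of the ring. C2 is a ketone carbon with O7 on it, and C5 is a carbonyl carbon with O1 on it, tied to the ring oxygen O10.

B: So C5, O1 and O10 make up a ring ester, and C2 and C5 are adjacent carbonyl carbons. Show me the step as drawn.

A: Here it is: `COC(=O)c1ccccc1[C:4]1=[CH:6][C:2](=[O:7])[C:5](=[O:1])[O:10]1>>COC(=O)c1ccccc1[C:4]([CH:6]=[C:2]=[O:7])=[O:10].[C-:5]#[O+:1]`.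

B: Two fragments on the right. The five-membered ring is gone, and C5 leaves with O1 as carbon monoxide, `[C-]#[O+]`.

A: Count the neighbours of C5. As drawn it has three, namely C2, O10 and O1, and in the small fragment O1 alone is left. So O10-C5 breaks, C5-C2 breaks, and C5-O1 rises to a triple bond.

B: What becomes of O10?

A: It stays on C4, and O10-C4 rises to a double bond. The ring oxygen has become a ketone oxygen on the carbon that holds the aryl ring.

B: And the chain through C6?

A: C6-C4 drops to a single bond and C2-C6 rises to a double bond, while C6 keeps its hydrogen. C2 then carries two double bonds, one to C6 and one to O7, and C2-O7 is drawn double on both sides. The end of the chain is a ketene.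

B: That gives `COC(=O)c1ccccc1[C:4](=[O:10])[CH:6]=[C:2]=[O:7]`, an acyl ketene with the aryl ring still on C4. Does the methyl ester group take part?

A: It appears unchanged on both sides of the arrow, and none of its atoms bears a label. No partner comes in either: one molecule gives two, and every atom on the left is found on the right.

B: One saddle point links the ring to the two fragments. How high is it?

A: No structure was relaxed in a solvent: each number there rests on single points at the gas-phase geometries and is set against the gas phase; energies are electronic, at B3LYP-D3(BJ)/def2-SVP, the barrier counted from the minimum at the reactant end of the path; 0.5 kcal/mol or less counts as about the same.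

B: The calculation finds a barrier of 27.9 kcal/mol in the gas phase.

A: In the conductor-like model acetonitrile raises the barrier by 2.9 kcal/mol and toluene raises it by 1.6 kcal/mol.

B: In SMD acetonitrile raises the barrier by 4.3 kcal/mol and toluene raises it by 2.9 kcal/mol.

A: For acetonitrile SMD leaves the barrier 1.4 kcal/mol above the conductor-like model's, the larger of the two gaps between the models.

B: By charge is meant the IAO charge.

A: The labelled atoms are C2, C4, C5, C6 and O10 of the drawn ring with the carbonyl oxygens O1 and O7, and at them O10-C5 and C5-C2 break, O10-C4 and C2-C6 rise to double bonds, C6-C4 drops to a single bond and C5-O1 rises to a triple bond. Signs aside, the labelled atoms bear about as much charge at the transition state as at the reactant end of the path. In every 100 steps computed alike whose labelled atoms bear about as much charge, signs aside, at the transition state, acetonitrile in the conductor-like model lowers the barrier in 46, raises it in 18 and leaves it about the same in 36: this step belongs to the 18 with the higher barrier; in SMD acetonitrile raises this step's barrier.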